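I begin with what is drawn. The reactant is `CC(C)[C:5](=O)[C@:2]1(C)[CH:7]=[CH:4][CH:1]=[CH:6]1`. It holds a ring of five carbons. C2 is the one saturated ring carbon, and it carries a methyl group and the acyl carbon C5. C5 bears the carbonyl oxygen and an isopropyl group. C7 and C6 flank C2, and each has one hydrogen. C4 sits next to C7, and C1 sits next to C6. The whole step is `CC(C)[C:5](=O)[C@:2]1(C)[CH:7]=[CH:4][CH:1]=[CH:6]1>>CC(C)[C:5](=O)[C@H:7]1[C:2](C)=[CH:6][CH:1]=[CH:4]1`. The step drawn here, read from left to right, is a [1,5]-sigmatropic shift of an acyl group around a cyclopentadiene ring.

I fix the bonds now. C5-C2 breaks. C5-C7 forms. C7-C4 drops to a single bond. C1-C6 drops to a single bond. C2-C6 rises to a double bond. C4-C1 rises to a double bond. C7 ends up with the acyl group and its hydrogen. C2 ends up with the methyl group alone.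

Next I take the forecaster's reasoning. The forecaster reasoned that the carbonyl on C5 could accept electron density from the diene. It argued that an acyl group should migrate more easily than a simple alkyl group. The forecaster expected the loosening of C5-C2 to help as well. It expected a barrier lowered by both effects. The forecaster thought that C5 would be related alike to C2 and C7. C5-C2 and C5-C7 should change together. The transition state should sit near the middle of the path. The path should run in a single stage with one saddle.

I need my terms now. Barriers are counted from the minimum at the reactant end of the path; unless something else is named they are given in electronic energy, in the gas phase, at B3LYP-D3(BJ)/def2-SVP. The charges are IAO charges and the bond orders are of Wiberg's kind, in the IAO basis.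

I put my eye on C5, between C2 and C7. At 24% of the stretch of the path in which the bonds change the electronic energy at B3LYP-D3(BJ)/def2-SVP in the gas phase is 9.1 kcal/mol above the minimum at the reactant end of the path, with C5-C7 at 2.16 Å (bond order 0.12), C5-C2 at 1.64 Å (0.80).

Where does the transition state lie? The transition state comes at 51% of the stretch of the path in which the bonds change. The blind forecast that the transition state would be central holds: judged by how far the bond changes have come, the transition state is central.

Now I want the top. The climb comes out as an 18.4 kcal/mol barrier in electronic energy above the minimum at the reactant end of the path at B3LYP-D3(BJ)/def2-SVP in the gas phase. Beside it stands a 21.1 kcal/mol barrier in electronic energy above the minimum at the reactant end of the path at ωB97M-V/def2-TZVP//B3LYP-D3(BJ)/def2-SVP in the gas phase. Regarding the number, the blind forecast of 22.0 kcal/mol for the barrier in electronic energy above the minimum at the reactant end of the path at B3LYP-D3(BJ)/def2-SVP in the gas phase came out 3.6 kcal/mol too high.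

Do the two bonds change together or one after the other? C5-C2 reaches half of its change at 48% of the stretch of the path in which the bonds change; C5-C7 reaches half of its change at 54% of that stretch. The blind forecast that the two bonds would change together along the path has the numbers leaning against it: they put the breaking of C5-C2 ahead, though not by enough on every measure for a firm call. On the shape of the path, the forecast that the path would run in one stage holds: the path has a single stage.

I go back to C5 once more, with C2 and C7 beside it. At 99% of the stretch of the path in which the bonds change the electronic energy at B3LYP-D3(BJ)/def2-SVP in the gas phase is 2.1 kcal/mol above the minimum at the reactant end of the path, with C5-C7 at 1.57 Å (bond order 0.88), C5-C2 at 2.29 Å (0.07). The point at 99% of that stretch is not the path's end: its energy stands 4.8 kcal/mol above the minimum at the product end of the path. The calculation gives a reaction energy of -2.7 kcal/mol in electronic energy between the minima at the two ends of the path at B3LYP-D3(BJ)/def2-SVP in the gas phase.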